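`C[C:1]1(C)[CH:5]=[CH:9][CH:2]=[CH:8][S:3]1>>C[C:1](C)=[CH:5]/[CH:9]=[CH:2]\[CH:8]=[S:3]`

`C[C:1]1(C)[S:3][CH:8]=[CH:2][CH:9]=[C:5]1c1cccnc1>>C[C:1](C)=[C:5](c1cccnc1)/[CH:9]=[CH:2]\[CH:8]=[S:3]`

The pair shown is made of two reactions of a single class: from left to right as drawn, a six-electron ring opening of a 2H-thiopyran, in which the bond from sulfur to the saturated ring carbon breaks, to an open-chain thiocarbonyl compound with a cis middle double bond each time.

The hydrogen member and the 3-pyridyl member share one skeleton: the same six atoms, S3, C1, C5, C9, C2 and C8, and the same set of bond changes along them. On the left-hand side of each stands a six-membered ring: S3 is bonded to C8 and to C1, C1 carries two methyl groups, and the ring has double bonds at C5-C9 and C2-C8. On the right-hand side of each stands an open chain that runs from C1, with its two methyl groups, through C5, C9, C2 and C8 to S3, which now ends the chain as a thiocarbonyl sulfur. The S3-C1 bond breaks. C1-C5 rises to a double bond, C9-C2 rises to a double bond and S3-C8 rises to a double bond. C5-C9 drops to a single bond, and C2-C8 drops to a single bond. The one change between the members is the group on C5: a hydrogen in the hydrogen member, a 3-pyridyl ring in the 3-pyridyl member. On the left-hand side that group stands on a ring carbon next to C1, an atom whose own bonds change; on the right-hand side it stands on that same atom, now a partner in the C1-C5 double bond and still bonded to C9.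

For both members the reaction energy is taken between the reactant and the product, each at its lowest located minimum, right-hand side less left-hand side; the same structures, optimised at B3LYP-D3(BJ)/def2-SVP, are used for both kinds of energy, and the harmonic frequencies come from that level; the four reaction energies are computed at B3LYP-D3(BJ)/def2-SVP for the gas phase; reaction energies are ranked with their signs, the more negative being the lower, and not ranked at 1.0 kcal/mol or less apart; the conditions behind a free energy are an ideal gas at 1 atm for each molecule, and 298.15 K.

The hydrogen member's reaction energy in electronic energy amounts to 10.9 kcal/mol, the 3-pyridyl member's to 15.3 kcal/mol: a difference of 4.4 kcal/mol, and the hydrogen member lies lower.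

In free energy the reaction energy of the hydrogen member is 7.8 kcal/mol and that of the 3-pyridyl member 11.9 kcal/mol: the hydrogen member is lower in reaction energy by 4.1 kcal/mol.

The difference, the 3-pyridyl member's reaction energy less the hydrogen member's, is what a formal exchange would cost or give: the 3-pyridyl member's reaction forwards together with the hydrogen member's backwards.

Between electronic energy and free energy the shifts in reaction energy are -3.1 kcal/mol for the hydrogen member, -3.4 kcal/mol for the 3-pyridyl member; that takes the difference from +4.4 kcal/mol to +4.1 kcal/mol: a change of 0.3 kcal/mol.

For 222 pairs from 205 reactions of the class, a reaction energy shifts by 2.8 kcal/mol in the median, a difference by 0.3 kcal/mol (sizes only); eight in ten differences change by 0.6 kcal/mol at most; for the 181 pairs that can be ranked in electronic energy, the ranking in free energy is the same in 171, reversed in none and too close to call in 10; this pair was itself counted.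

For a pair of the class that was not counted, the difference in electronic energy serves as the estimate in free energy, to within 0.6 kcal/mol eight times out of ten; the ranking is kept in 171 of 181 ranked pairs; for a single reaction energy the median shift is 2.8 kcal/mol, two times the difference's 0.3 kcal/mol or more; agreement between the two settings is counted; the accuracy of the harmonic treatment is a separate matter.

Held against that rule, this pair's difference changes by 0.3 kcal/mol, within the rule's 0.6 kcal/mol; the hydrogen member stays the lower member, in electronic energy and in free energy.

How often such an estimate holds was counted on some computed cases of the class; for further cases it may hold less often.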